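`C[N:3]=[N+:2]=[N-:9].Fc1ccccc1[C:5]#[CH:6]>>C[n:3]1[n:2][n:9][c:5](-c2ccccc2F)[cH:6]1`

`C[N:3]=[N+:2]=[N-:9].c1coc([C:5]#[CH:6])n1>>C[n:3]1[n:2][n:9][c:5](-c2ncco2)[cH:6]1`

The two reactions shown share their class: either one, taken from left to right as drawn, is a 1,3-dipolar cycloaddition of an azide to an alkyne.

Both reactions have methyl azide on the left-hand side: a methyl group on N3 and the chain N3-N2-N9, with a positive formal charge on N2 and a negative one on N9. Its partner is a terminal alkyne, with hydrogen on C6 and the varied group on C5. The right-hand side of each reaction is one molecule, a triazole: a five-membered ring of N3, N2, N9, C5 and C6. This ring has two bonds that the left-hand side lacks, N3-C6 and N9-C5. Gone are the triple bond C6-C5, the double bonds N3-N2 and N2-N9, and the formal charges on N2 and N9; these three atom pairs stay bonded as ring bonds. The group that differs is bonded directly to C5 on both sides, and C5 is an atom whose bonds change. In the 2-fluorophenyl member it is a benzene ring, with fluorine on the ring carbon next to the one bonded to C5. In the oxazol-2-yl member it is an oxazole ring, whose carbon bonded to C5 stands between the ring oxygen and the ring nitrogen.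

Right-hand side less left-hand side, taken between the separate, relaxed molecules of the two sides: that is either member's reaction energy; only the level changes; the reaction energies stay electronic and in the gas phase; reactants and products keep the structures optimised at B3LYP-D3(BJ)/def2-SVP, at whichever level their energy is computed; a difference of 1.0 kcal/mol or less is too close to call; above that, the lower reaction energy is the more negative or less positive one.

For the reaction energy at M06-2X/def2-TZVP the calculation returns -75.0 kcal/mol for the 2-fluorophenyl member and -76.4 kcal/mol for the oxazol-2-yl member; the oxazol-2-yl member's reaction energy is the lower of the two, by 1.4 kcal/mol.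

At ωB97M-V/def2-TZVP the reaction energy of the 2-fluorophenyl member is -78.1 kcal/mol and that of the oxazol-2-yl member -79.3 kcal/mol; the oxazol-2-yl member's reaction energy is the lower of the two, by 1.2 kcal/mol.

The difference, the oxazol-2-yl member's reaction energy less the 2-fluorophenyl member's, is itself a reaction energy: that of a formal exchange, the oxazol-2-yl member's reaction run forwards and the 2-fluorophenyl member's run backwards.

From M06-2X/def2-TZVP to ωB97M-V/def2-TZVP, -3.1 kcal/mol is the shift of the 2-fluorophenyl member's reaction energy and -2.9 kcal/mol that of the oxazol-2-yl member's; the difference was -1.4 kcal/mol and becomes -1.2 kcal/mol: a change of 0.2 kcal/mol.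

Within the class (420 counted pairs from 327 reactions), the median sizes are 3.4 kcal/mol for the shift of a reaction energy and 0.2 kcal/mol for the change of a difference; in eight pairs out of ten the change stays at 0.4 kcal/mol or less; a lower member is named at M06-2X/def2-TZVP in 291 pairs; at ωB97M-V/def2-TZVP that member stays lower in 268, gives way in none, and the call is too close in 23; that count includes this pair.

Given a further pair from this class, take the difference as it stands at M06-2X/def2-TZVP and use that value at ωB97M-V/def2-TZVP: eight pairs out of ten stay within 0.4 kcal/mol; in 268 of the 291 ranked pairs the lower member stays the same; single reaction energies are shifted at least twice as much, 3.4 kcal/mol against 0.2 kcal/mol in the median; what is measured is the change of level, not the error of either level.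

This pair's own difference changes by 0.2 kcal/mol between the two settings, within the rule's 0.4 kcal/mol; at M06-2X/def2-TZVP as at ωB97M-V/def2-TZVP, the lower reaction energy belongs to the oxazol-2-yl member.

How often such an estimate holds was counted on some computed cases of the class; for further cases it may hold less often.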